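Read as drawn, `CC(=O)Oc1ccc[c:1](-[c:4]2[n:2][o:5][c:7](=O)[o:3]2)c1>>CC(=O)Oc1ccc[c:1]([N:2]=[C:4]=[O:3])c1.O=[C:7]=[O:5]` puts a substituted benzene ring on one reacting atom and a carbonyl oxygen on another. The step drawn here, read from left to right, is a loss of carbon dioxide from a dioxazolone to an isocyanate (the Lossen type). C1 is a carbon of the benzene ring, and its two neighbours in that ring each carry hydrogen. An acetoxy group stands meta to C1, on a ring carbon separated from C1 by one of those neighbours. C1 is bonded to C4, an atom of the five-membered heterocycle, whose ring runs C4, N2, O5, C7, O3 and back to C4. Within that ring C4 is double-bonded to N2 and singly bonded to O3, and N2 is singly bonded to O5. C7 bears the exocyclic carbonyl oxygen and is singly bonded to O5 and O3. N2 carries no substituent beyond its two ring bonds, and O3 and O5 are ring oxygens.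

On the product side the labelled atoms fall into two sets: C1, N2, C4 and O3 end up in the isocyanate, and C7 and O5 in carbon dioxide, where the carbonyl oxygen stays on C7. One bond forms: C1-N2 is the new bond, and it places the benzene ring on nitrogen. Three bonds break. C1-C4 is lost, which takes the benzene ring off the heterocycle; N2-O5 breaks, which opens the ring at its nitrogen-oxygen link; and C7-O3 breaks, which separates the carbon dioxide unit from the rest. Two further links stay in place: C4-O3 rises to a double bond, and O5-C7 rises to a double bond. The double bond between C4 and N2 is drawn on both sides, and the carbonyl group on C7 is likewise drawn as a double bond on both sides. The acetoxy group and the remaining carbons of the benzene ring appear unchanged in the product. The two drawings give the ends of the step and leave open how far each bond has come between them. In the isocyanate, C1 is bonded to N2, N2 to C4 and C4 to O3, in an open chain of atoms, and carbon dioxide stands as a separate molecule.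

Energies are electronic, at B3LYP-D3(BJ)/def2-SVP in the gas phase, counted from the minimum at the reactant end of the path; how far a bond has come means the share made of its change in Wiberg bond order between the path's two ends. The barrier comes to 42.3 kcal/mol, the reaction energy to -45.9 kcal/mol. At the saddle point C1-N2 measures 2.15 Å (bond order 0.17), C1-C4 measures 1.53 Å (bond order 0.85), N2-O5 measures 1.94 Å (bond order 0.34) and C7-O3 measures 2.13 Å (bond order 0.20). 45%: so far, on the mean, the four forming and breaking bonds have come at the saddle point; over 65 steps of the class, computed alike, the median is 45%, and the middle eight tenths run from 44% to 46%: this step lies at that median. Of these steps the half with a reaction energy of -46.0 kcal/mol or under has its saddle points at a median of 45%, the other half at 46%: within a point of each other: in this class the two halves do not part; this step is of the less downhill half. Three classes computed alike, in the order of their median reaction energies, each with that median and with the median of how far the bonds have come at its saddle points: this step's own class, 65 steps: -46.0 kcal/mol, 45%; 342 steps of the kind a [2+2] cycloaddition of a ketene with a carbonyl compound to a beta-lactone: -30.7 kcal/mol, 34%; 409 steps of the kind a retro-hetero-Diels-Alder loss of carbon dioxide from a 3,6-dihydro-2-pyranone to a diene: -0.4 kcal/mol, 53%. Eight of ten or more of the steps of this step's class keep within one point of its median; allow for as much on a next step of the class.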